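For the step `O=[C:3]1[CH2:5][C@@H:1](c2ccccn2)[O:9]1>>O=[C:3]=[O:9].c1ccc([CH:1]=[CH2:5])nc1`, what sits at the reacting atoms, and which bonds are gone and which are new on the product side? C1 bears one hydrogen and a pyridine ring, joined through the ring carbon next to the ring nitrogen; C5 is a methylene; C3 is a carbonyl carbon and bears an oxygen outside the ring. As drawn, from left to right, this step is a loss of carbon dioxide from a beta-lactone ([2+2] cycloreversion to an alkene). The reactant `O=[C:3]1[CH2:5][C@@H:1](c2ccccn2)[O:9]1` is one molecule, and its lactone ring has four members, three carbons and one oxygen. Within that ring, C3 is bonded to C5 and O9, and C1 is bonded to C5 and O9. C1 is the one stereocentre of the drawing. The product side holds two separate molecules: carbon dioxide `O=[C:3]=[O:9]` and the alkene `[CH2:5]=[CH:1]c1ccccn1`, a pyridine ring bearing a vinyl group. Two bonds break: C5-C3 and C1-O9. No new pair of atoms is joined on the product side. C5-C1 rises to a double bond, the alkene bond of the vinyl group, with C5 as its methylene end. O9-C3 rises to a double bond, and C3 with its two oxygens is the carbon dioxide. On the product side, C1 is an alkene carbon and no stereocentre. By reaction energy is meant the difference between the separate, relaxed molecules of the two sides; the two levels differ in how the energy is computed, not in the structures: the geometries are those of B3LYP-D3(BJ)/def2-SVP; electronic energies in the gas phase are used throughout. From M06-2X/def2-TZVP to ωB97M-V/def2-TZVP this step's reaction energy goes from -10.9 kcal/mol to -9.3 kcal/mol; that is a shift of +1.6 kcal/mol. In this class, with 172 steps counted, the median shift is +1.9 kcal/mol, with eight of ten between +1.2 kcal/mol and +2.3 kcal/mol; this step is among those counted and lies inside that span. For a further step of this class, the class's rule gives that step's reaction energy at ωB97M-V/def2-TZVP as the one at M06-2X/def2-TZVP plus 1.9 kcal/mol, allowing 0.7 kcal/mol, that span's farthest reach from its median; what the margin covers is the shift's spread among the counted steps, not the error of either level. On this step: -10.9 kcal/mol plus 1.9 kcal/mol gives -9.0 kcal/mol; at ωB97M-V/def2-TZVP the calculation gives -9.3 kcal/mol; the difference, 0.3 kcal/mol, is inside the margin.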